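I start with the drawing. The (trimethylsilyl)methyl member is `C[Si](C)(C)C[N+:8]([C-:3](C)[CH:7]=[CH2:5])=[CH2:6]>>C[Si](C)(C)C[N:8]1[C:3](C)=[CH:7][CH2:5][CH2:6]1`. The 2-methoxyphenyl member is `COc1ccccc1[N+:8]([C-:3](C)[CH:7]=[CH2:5])=[CH2:6]>>COc1ccccc1[N:8]1[C:3](C)=[CH:7][CH2:5][CH2:6]1`.

Both carry a formal plus on N8 and a formal minus on C3. C3 holds a methyl group. C6 is a bare methylene end. The one group that differs stands on N8. In one member, N8 holds a methylene that carries the trimethylsilyl group. In the other, N8 holds a phenyl ring directly, with a methoxy group on the neighbouring ring carbon.

Now the bonds. C6-C5 forms. C7-C5 drops to a single bond. C3-C7 rises to a double bond. N8-C6 drops to a single bond. The product has a five-membered ring, and the varied group stays on its nitrogen.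

I place the change. N8 gains no new bond as drawn, and it sits right next to C6, a carbon that does. The group is therefore beside the reacting atoms, one position off the new bond.

Two questions now. What does the swap do to the barrier? What do the two transition states look like?

The barrier comes first. Here the level is ωB97M-V/def2-TZVP//B3LYP-D3(BJ)/def2-SVP in the gas phase, energies are told in electronic energy and a barrier is measured from the reactant at its lowest located minimum, save where something else is named. From the (trimethylsilyl)methyl member to the 2-methoxyphenyl member the barrier in electronic energy above the reactant at its lowest located minimum at ωB97M-V/def2-TZVP//B3LYP-D3(BJ)/def2-SVP in the gas phase goes down by 1.1 kcal/mol, from 11.3 kcal/mol to 10.2 kcal/mol.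

I fix my terms for the bonds and charges. Bond orders are Wiberg bond orders in the IAO basis and charges are IAO charges, at B3LYP-D3(BJ)/def2-SVP.

C6 is the carbon beside the changed group, so I take its new bond now. C6-C5 at the transition state of the 2-methoxyphenyl member, 2.51 Å, is longer than that bond at the transition state of the (trimethylsilyl)methyl member, 2.45 Å.

Where on the path does each saddle point stand? The transition state is early in both members.

Next I check the two carbons that are joining. The two members are about the same in the charge on C6 and the charge on C5, all at the transition state.

Where does the step end? I look at the closed ring in each member. The reaction energy in electronic energy between the reactant and the product, each at its lowest located minimum at ωB97M-V/def2-TZVP//B3LYP-D3(BJ)/def2-SVP in the gas phase for the (trimethylsilyl)methyl member, -43.5 kcal/mol, is higher than that for the 2-methoxyphenyl member, -45.8 kcal/mol.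

One thing remains: the barrier from the method that gave the geometries. The barrier in electronic energy above the reactant at its lowest located minimum at B3LYP-D3(BJ)/def2-SVP in the gas phase for the (trimethylsilyl)methyl member, 12.9 kcal/mol, and that for the 2-methoxyphenyl member, 12.0 kcal/mol, are about the same.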